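`[Pd+:5](<-[OH:4][B-:1]1(OCCO1)[c:6]1ccc(F)cc1)([c:2]1c(C)[nH]c2c(cc(C(N(C)C)=O)nc12)NCc1c(C)cccc1C)<-[P:3](c1ccccc1)(C)C`

Two aryl groups answer your question of which one travels: a fluorophenyl ring sits on B1 through C6, with fluorine opposite C6 on that ring, and a fused pyrrolopyridine sits on Pd5 through C2. Here is the step: `[Pd+:5](<-[OH:4][B-:1]1(OCCO1)[c:6]1ccc(F)cc1)([c:2]1c(C)[nH]c2c(cc(C(N(C)C)=O)nc12)NCc1c(C)cccc1C)<-[P:3](c1ccccc1)(C)C>>[Pd:5]([c:2]1c2nc(cc(c2[nH]c1C)NCc1c(cccc1C)C)C(=O)N(C)C)(<-[P:3](C)(C)c1ccccc1)(<-[OH:4][B:1]1OCCO1)[c:6]1ccc(F)cc1`. What happens here is a transmetalation from boron to palladium. Besides the pyrrolopyridine, Pd5 holds P3 and the hydroxy oxygen O4, and O4 also sits on B1, forming a bridge from metal to boron. Both energies and geometries come from OrbMol v2 (a neural network potential). The phosphine is dimethylphenylphosphine, bound through P3. B1 also lies in a ring with the two oxygens of an ethanediol unit. The pyrrolopyridine carries a methyl group, a dimethylamide and a dimethylbenzylamino group, and these stay untouched. The drawing puts a positive charge on Pd5 and a negative one on B1; at the end both charges are gone, and the boron unit hangs on Pd5 through O4. Pd5-C6 forms and C6-B1 breaks.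

The drawing leaves some things open. How far does the fluorophenyl ring reach toward the metal at the outset? At the start C6 is bound to B1 and already reaches the fourth site on Pd5. Pd5-C6 is 2.33 Å before the step, 2.13 Å at the saddle point and 2.04 Å after the step. How does boron let go? C6-B1 passes from 1.64 Å before the step to 2.03 Å at the transition state. The sum of the three oxygen-boron-oxygen angles at B1 moves from 328° through 344° in the transition state to 360°. Does O4 stay on the metal while the ring crosses? Pd5-O4 passes from 2.14 Å before the step to 2.17 Å in the transition state. What is the arrangement at palladium? Around Pd5, C6 faces P3 and O4 faces C2 at the saddle point, and at the transition state the angle P3-Pd5-C6 is 179°, after the step 177°. How does the phosphine respond? Pd5-P3 goes from 2.23 Å through 2.31 Å at the saddle point to 2.37 Å. The potential aims to copy ωB97M-V in def2-TZVPD.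

What does the crossing cost? Barriers start from the first minimum, as gas-phase electronic energy, save where noted. The step takes a climb of 11.8 kcal/mol in electronic energy to the saddle point and a free energy barrier of 10.6 kcal/mol at 298 K (low modes treated after Grimme). The path began from one initial conformer. Where does it finish? The end lies at -0.3 kcal/mol in electronic energy against the start, which counts as level, and in free energy at 298 K the end lies at -1.5 kcal/mol against the start. This is a single step of the cycle, from a complex taken as already formed.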